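`COC/[CH:7]=[CH:4]/[CH2:1][SiH:3](C)C>>COC[C@H:7]([CH:4]=[CH2:1])[SiH:3](C)C`

`CC(C)C/[CH:7]=[CH:4]/[CH2:1][SiH:3](C)C>>CC(C)C[C@H:7]([CH:4]=[CH2:1])[SiH:3](C)C`

One class holds both reactions shown: taken from left to right as drawn, either one is a 1,3-silyl shift of an allylsilane.

The single change between the two structures is the group on C7: a methoxymethyl group in the methoxymethyl member, an isobutyl group in the isobutyl member. On the left-hand side of each reaction stands an allylsilane with a dimethylsilyl group on the methylene carbon C1. Silicon atom Si3 is bonded to C1, and C1 is joined by a single bond to C4. C4 and C7 share a trans double bond, and C7 bears the varied group and one hydrogen. On the right-hand side stands an isomer of that molecule, in which C7 is a stereocentre bonded to Si3, to C4, to the varied group and to one hydrogen, while C4 and C1 make up a terminal vinyl group. In both reactions the right-hand side has the new bond Si3-C7, and Si3-C1 is lost. C1-C4 rises to a double bond, and C4-C7 drops to a single bond. The varied group sits on C7, an atom whose bonds change, on both sides: on the left-hand side at one end of the double bond, on the right-hand side on the carbon that carries silicon.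

Reaction energies are ranked with their signs, the more negative being the lower, and not ranked at 1.0 kcal/mol or less apart; both reaction energies are defined alike: the difference between the reactant and the product, each at its lowest located minimum, with the left-hand side subtracted; neither the kind of energy nor the medium changes: each number is an electronic reaction energy in the gas phase; reactants and products keep the structures optimised at B3LYP-D3(BJ)/def2-SVP, at whichever level their energy is computed.

The methoxymethyl member has a reaction energy of 1.0 kcal/mol at M06-2X/def2-TZVP, the isobutyl member one of 2.6 kcal/mol, so that the methoxymethyl member lies 1.6 kcal/mol lower.

For the reaction energy at ωB97M-V/def2-TZVP the calculation returns 0.8 kcal/mol for the methoxymethyl member and 2.6 kcal/mol for the isobutyl member: the methoxymethyl member is lower in reaction energy by 1.8 kcal/mol.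

The isobutyl member's reaction energy less the methoxymethyl member's equals the energy of an exchange on paper, in which the isobutyl member's reaction runs forwards and the methoxymethyl member's backwards.

On going from M06-2X/def2-TZVP to ωB97M-V/def2-TZVP the reaction energy of the methoxymethyl member shifts by -0.2 kcal/mol, the one of the isobutyl member by 0.0 kcal/mol; with its sign, the difference is +1.6 kcal/mol before and +1.8 kcal/mol after the change, 0.2 kcal/mol apart.

The count for this class covers 245 pairs built from 186 reactions: signs aside, the median is 0.5 kcal/mol for a reaction energy's shift and 0.2 kcal/mol for a difference's change, and 0.6 kcal/mol bounds the change in eight pairs out of ten; for the 123 pairs that can be ranked at M06-2X/def2-TZVP, the ranking at ωB97M-V/def2-TZVP is the same in 99, reversed in none and too close to call in 24; this pair is part of that count.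

In the case of one more pair from this class, estimate the difference at ωB97M-V/def2-TZVP by the one at M06-2X/def2-TZVP; eight times out of ten the two lie within 0.6 kcal/mol; of the 123 ranked pairs the ranking survives in 99; single reaction energies are shifted at least twice as much, 0.5 kcal/mol against 0.2 kcal/mol in the median; the accuracy of either level is not what these counts test.

The rule, applied to this pair, misses by 0.2 kcal/mol, within the 0.6 kcal/mol allowed; the methoxymethyl member stays the lower member, at M06-2X/def2-TZVP and at ωB97M-V/def2-TZVP.

How often such an estimate holds was counted on some computed cases of the class; for further cases it may hold less often.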